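Which bonds have to be made and broken in `N#CC[N:4]=[N+:3]=[N-:5].CO[C:1]#[C:6]C>>CO[c:1]1[n:5][n:3][n:4](CC#N)[c:6]1C`? Two bonds form, N4-C6 and N5-C1. As drawn, from left to right, this step is a 1,3-dipolar cycloaddition of an azide to an alkyne.

Does any bond break outright? The drawing marks none as broken. Between the two sides, the bonds N3-N5 and C6-C1 stay in place as links between the same atoms.

What does each molecule bring? The azide `N#CC[N:4]=[N+:3]=[N-:5]` is a chain of three nitrogen atoms. N4 carries the cyanomethyl group through its methylene carbon, N3 in the middle has a formal positive charge, and N5 at the end has a formal negative charge. The alkyne `C[C:6]#[C:1]OC` has a triple bond between C1 and C6. C1 carries a methoxy group through oxygen, and C6 carries a methyl group.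

Which end of the azide meets which carbon? N4, with its cyanomethyl group, bonds to the methyl-bearing C6. N5 bonds to the methoxy-bearing C1.

What is new in the product? `CO[c:1]1[n:5][n:3][n:4](CC#N)[c:6]1C` has a five-membered triazole ring of C1, N5, N3, N4 and C6, and its formula as drawn has no formal charges.

Electronic energies in the gas phase, barriers from the complex of the two partners; both levels on geometries from B3LYP-D3(BJ)/def2-SVP.

Between B3LYP/def2-SVP and B3LYP-D3(BJ)/def2-SVP this step's barrier moves by -1.4 kcal/mol: from 25.2 kcal/mol to 23.8 kcal/mol. The class's own record, 34 steps computed alike: a median move of -1.1 kcal/mol, eight of ten from -2.0 kcal/mol to -0.1 kcal/mol: this step lies inside that span. To estimate the barrier at B3LYP-D3(BJ)/def2-SVP of a next step computed alike, take its barrier at B3LYP/def2-SVP, add the median of the class and keep 1.0 kcal/mol as allowance; eight of ten or more of the counted steps lay inside. If nothing is added, this step's barrier at B3LYP/def2-SVP is 1.4 kcal/mol off the one at B3LYP-D3(BJ)/def2-SVP; the class's median added gives a sum of 24.1 kcal/mol, 0.3 kcal/mol away: within the allowance. This step is itself among the 34 steps counted.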